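In `CNC(=O)[C@@H:3]([C:8]#[CH:9])[O:4][CH:6]=[CH2:1]>>CNC(=O)[CH:3]=[C:8]=[CH:9][CH2:1][CH:6]=[O:4]`, one bond has to be made, C1-C9, and one has to be broken, O4-C3. Start with the left side, `[CH:9]#[C:8][C@@H:3]([O:4][CH:6]=[CH2:1])C(=O)NC`. It is a secondary amide, and the carbon next to the amide carbonyl, C3, carries a hydrogen, an alkyne through C8, and an ether oxygen, O4. The other neighbour of O4 is C6, a vinyl carbon, and the methylene end of that vinyl group is C1. The alkyne ends in C9, which bears a hydrogen. Trace the chain from one end to the other: C1, C6, O4, C3, C8, C9. That is six atoms in a row, and the two ends of the row, C1 and C9, are the pair that have to meet.

Now look at what the two main changes leave behind. O4 keeps C6 as its one neighbour, so C6-O4 rises to a double bond, and C1-C6 drops to a single bond: the vinyl group is gone and C6 is now an aldehyde carbon. At the other end of the row, C3 is free of its oxygen, so C3-C8 rises to a double bond, and C8-C9 drops to a double bond. The right side is `CNC(=O)[CH:3]=[C:8]=[CH:9][CH2:1][CH:6]=[O:4]`. There C8 stands between two double bonds: C3, C8 and C9 are an allene, with the amide on C3 and, on C9, the methylene C1 joined to the aldehyde carbon C6. All six changes belong to the same step, and at the saddle point the reacting atoms form a ring of six atoms.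

How high is that step?

Energies are electronic, at B3LYP-D3(BJ)/def2-SVP; the barrier is counted from the minimum at the reactant end of the path; each number in a solvent rests on single points at the gas-phase geometries and is set against the gas phase; 0.5 kcal/mol or less counts as about the same. For this rearrangement the calculation finds a barrier of 25.3 kcal/mol in the gas phase. Acetonitrile raises the barrier by 0.4 kcal/mol in the conductor-like model and raises it by 0.1 kcal/mol in SMD: both count as about the same as in the gas phase. Toluene raises the barrier by 0.3 kcal/mol in the conductor-like model and lowers it by 0.5 kcal/mol in SMD: both count as about the same as in the gas phase. Acetonitrile and toluene leave the barrier about where the other does, 0.1 kcal/mol apart, both in the conductor-like model. By charge is meant the IAO charge. The labelled atoms as drawn are the vinyl carbons C1 and C6, the ether oxygen O4, the amide-bearing carbon C3 and the alkyne carbons C8 and C9, and at them C1-C9 forms, O4-C3 breaks, C6-O4 rises to a double bond, C1-C6 drops to a single bond, C3-C8 rises to a double bond and C8-C9 drops to a double bond. Signs aside, the labelled atoms bear about as much charge at the transition state as at the reactant end of the path. Take 100 steps computed alike whose labelled atoms bear about as much charge, signs aside, at the transition state: acetonitrile in the conductor-like model lowers the barrier in 48 of them, leaves it about the same in 35 and raises it in 17; this step is among the 35 with about the same barrier; in SMD acetonitrile leaves this step's barrier about the same.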